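`C[CH:1]=[CH2:6].C#C[C:7](C)([OH:5])[CH3:4]`

How far, and which way, is the barrier of this step corrected, and what margin belongs on a further step of its class?

The bonds change in a ring of six atoms at the saddle point, C1, C6, H5, O5, C7 and C4, in the reaction `C[CH:1]=[CH2:6].C#C[C:7](C)([OH:5])[CH3:4]>>C#C[C:7](C)=[O:5].C[CH:1]([CH3:6])[CH3:4]`. The class of this step gathers steps that start from two molecules, drawn from a public data set and recomputed at one level, in each of which, as here, a carbon-carbon bond forms, a carbon-hydrogen bond forms, a carbon-carbon bond breaks, a hydrogen-oxygen bond breaks, a carbon-oxygen single bond becomes a double bond and a carbon-carbon double bond becomes a single bond. In the steps of one class the same bonds change and the same ones share an atom; the members have at most 10 non-hydrogen atoms.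

One molecule is propene: C1 carries a methyl group and one hydrogen, and C6 is the methylene end of the double bond. The other molecule is a tertiary alcohol. Its C7 carries the hydroxyl oxygen O5, which bears H5, and also the methyl carbon C4, a second methyl group and an ethynyl group. The H5-O5 bond breaks and the C6-H5 bond forms. In the same step the C4-C7 bond breaks and the C1-C4 bond forms. C7-O5 rises to a double bond, and C1-C6 drops to a single bond. One product is a ketone, in which C7 bears the carbonyl oxygen O5, a methyl group and the ethynyl group. The other is isobutane, in which C1 bears three methyl groups, C4 and C6 among them, and one hydrogen.

Measured from the separated molecules, the two barriers share one level, B3LYP-D3(BJ)/def2-SVP in the gas phase, which also gave geometries and harmonic frequencies; in this class two molecules meet at the saddle point. The zero-point energy is the vibrational energy left at absolute zero; the saddle point's share less the starting point's is added to the electronic barrier. This step's barrier: 74.6 kcal/mol in electronic energy, 71.8 kcal/mol with zero-point energy; the correction is -2.8 kcal/mol. Four in five of 67 counted steps of the class show a correction from -3.3 kcal/mol to -1.3 kcal/mol, median -2.2 kcal/mol; this step's correction lies inside that range. With 2.2 kcal/mol taken off, the electronic barrier met the barrier with zero-point energy within 1.1 kcal/mol in at least four of five counted steps; the same serves for a further step of the class. 74.6 kcal/mol less 2.2 kcal/mol leaves 72.4 kcal/mol; computed: 71.8 kcal/mol; the gap, 0.6 kcal/mol, lies inside the margin.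

How often such an estimate holds was counted on some computed cases of the class; for further cases it may hold less often.

With the geometries unchanged, a better level, ωB97M-V/def2-TZVP, gives this step an electronic barrier of 86.5 kcal/mol.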